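Look at the two reactants with me before any number comes in. The methyl member is `C[C:2](=O)[C:4](C)(C)O[C:7](N)=[O:1]`, the amino member `C[C:4](C)(O[C:7](N)=[O:1])[C:2](N)=O`. In both, C4 is a carbon that bears two methyl groups, an oxygen and the carbonyl carbon C2. That oxygen links C4 to C7, and C7 bears an amino group and the carbonyl oxygen O1. What must happen between reactant and product? C4-C2 breaks, C2-O1 forms and C4-C7 forms, which closes a three-membered ring of C4, C7 and the linking oxygen. The reacting atoms C2, C4, C7 and O1 make a ring of four atoms at the saddle point. The products are `CC(=O)OC1(N)OC1(C)C` and `CC1(C)OC1(N)OC(N)=O`.

Where does the one change sit? On C2 itself, an atom that gives up one bond and receives another: a methyl group in one member, an amino group in the other.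

The forecaster pictured C2 as an electrophilic acyl carbon bridging between C4 and O1. It reasoned that whatever steadies positive charge on that carbon should ease the shift. The forecaster thought the amino group would donate strongly into C2, while the methyl group was expected to give only weak support. It expected the two products to be alike, so that the difference should show at the transition state alone.

Now you need energies, and a convention for them: unless something else is named, an energy here is an electronic energy at B3LYP-D3/TZVP in the gas phase, and a barrier is counted from the reactant as the data set optimised it on its own. The energies are the RGD1 data set's own, at B3LYP-D3/TZVP; the set assigned each saddle point to its reaction with a trained classifier and reports no path followed from any of them at a DFT level; bond orders and charges are ours, at B3LYP-D3(BJ)/def2-SVP on the data set's geometries. For this pair the calculation gives a gap: the barrier in electronic energy at B3LYP-D3/TZVP in the gas phase (above the reactant as the data set optimised it on its own) of the amino member lies 8.8 kcal/mol above that of the methyl member. On the two barriers side by side: the blind forecast that the amino member would have the lower barrier does not hold: the barrier in electronic energy at B3LYP-D3/TZVP in the gas phase (above the reactant as the data set optimised it on its own) for the amino member, 91.1 kcal/mol, is higher than that for the methyl member, 82.3 kcal/mol. On the size of the gap: the blind forecast of 4.0 kcal/mol for the gap by which the amino member would lie below the other, both barriers taken in electronic energy at B3LYP-D3/TZVP in the gas phase (above the reactant as the data set optimised it on its own), came out 12.8 kcal/mol too large.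

Where does each step finish in energy? By the calculation, the reaction energy in electronic energy at B3LYP-D3/TZVP in the gas phase (between the molecules of the two sides, each as the data set optimised it on its own) for the amino member, 34.5 kcal/mol, is higher than that for the methyl member, 29.9 kcal/mol. At this level the two products, each counted from its own reactant, are less alike in energy than the forecaster expected.

Next, the two saddle points, bond by bond. A word on the yardstick: bond orders are Wiberg bond orders in the IAO basis, at B3LYP-D3(BJ)/def2-SVP on the data set's geometries. The varied group stands on C2. The bond to ask about here is C4-C2, and the calculation finds that C4-C2 at the transition state of the methyl member, 2.31 Å, is longer than that bond at the transition state of the amino member, 2.25 Å. The other bond at C2 is C2-O1, where C2-O1 at the transition state of the amino member, 1.52 Å, is shorter than that bond at the transition state of the methyl member, 1.56 Å.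

How far have the bonds come within each member? In the methyl case, C4-C2 is further along than C4-C7 at the transition state of the methyl member, and at the transition state of the methyl member, C4-C7 is less advanced than C2-O1. In the amino case, at the transition state of the amino member, C4-C2 is further along than C4-C7, and at the transition state of the amino member, C4-C2 and C2-O1 are about equally far along. Averaged over the three bonds, the mean share of their change in bond order that the three forming and breaking bonds have made at the transition state of the methyl member, 57%, and that at the transition state of the amino member, 56%, are about the same, and the transition state is central in both members. On how evenly the bonds change, the synchronicity at the transition state of the methyl member, 0.82, is larger than that at the transition state of the amino member, 0.76.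

That leaves the ring-closing bond, where the calculation finds that C4-C7 at the transition state of the methyl member, 1.91 Å, is shorter than that bond at the transition state of the amino member, 1.97 Å. Does the C4-C7 distance go along with the barrier in this pair?

In this pair the lower barrier in electronic energy at B3LYP-D3/TZVP in the gas phase goes with the shorter C4-C7 distance at the transition state.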